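The reactant `CCOC(=O)[C:9]1=[CH:1][C@@H:6](C)[C:4](=[O:8])[CH2:7]1` is a five-membered cyclic ketone bearing an ethyl ester group. Going round the ring from the carbonyl carbon C4, which carries O8, one meets C7, a methylene end, then C9, which carries the ester group, then C1, which bears one hydrogen and is double-bonded to C9, then C6, which bears the methyl group and one hydrogen and is bonded back to C4. The carbonyl carbon thus has two ring neighbours of unlike kind: C6 with its methyl group and C7 with its two hydrogens. The ester group stands on C9, which has no bond to C4.

Two bonds break, C6-C4 and C7-C4, and C4 leaves with O8 as carbon monoxide, `[C-]#[O+]`, with C4-O8 rising to a triple bond. In the chain left behind, C6-C1 rises to a double bond, C9-C7 rises to a double bond and C1-C9 drops to a single bond. C6 then no longer carries four different groups, and its stereocentre is gone. The fork lies in the geometry of the new double bond. One path is `CCOC(=O)[C:9]1=[CH:1][C@@H:6](C)[C:4](=[O:8])[CH2:7]1>>CCOC(=O)[C:9](/[CH:1]=[CH:6]/C)=[CH2:7].[C-:4]#[O+:8]`, and its diene is the E-alkene `[CH2:7]=[C:9](/[CH:1]=[CH:6]/C)C(=O)OCC`, with the methyl group on C6 and the atom C9 on opposite sides of that double bond. The other path is `CCOC(=O)[C:9]1=[CH:1][C@@H:6](C)[C:4](=[O:8])[CH2:7]1>>CCOC(=O)[C:9](/[CH:1]=[CH:6]\C)=[CH2:7].[C-:4]#[O+:8]`, and its diene is the Z-alkene `C=C(/C=C\C)C(=O)OCC`, with these two on the same side. Both paths break the same bonds, and each goes by the name of its alkene.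

The forecaster reasoned that C6 and C7 would both rotate as the carbon monoxide left. It argued that the two hydrogens on C7 would not matter for the alkene geometry and that everything would hang on the methyl group on C6. The forecaster thought that an outward turn of the methyl group would lead to the E-alkene. An inward turn should lead to the Z-alkene and should press the methyl group against the hydrogens on C7 and against C9 in the transition state itself. The forecaster expected that the E-alkene path would have the lower barrier, and it guessed a figure for the gap between the two.

For the energies from here on, the level is ωB97M-V/def2-TZVP//B3LYP-D3(BJ)/def2-SVP in the gas phase and the energies are given in electronic energy, unless something else is named; a barrier is counted from the reactant at its lowest located minimum. The blind forecast that the E-alkene path would have the lower barrier holds: the barrier in electronic energy above the reactant at its lowest located minimum at ωB97M-V/def2-TZVP//B3LYP-D3(BJ)/def2-SVP in the gas phase on the Z-alkene path, 58.3 kcal/mol, is higher than that on the E-alkene path, 52.6 kcal/mol. On the size of the separation, the blind forecast of 3.0 kcal/mol for the gap by which the E-alkene path would lie below the other, both barriers taken in electronic energy above the reactant at its lowest located minimum at ωB97M-V/def2-TZVP//B3LYP-D3(BJ)/def2-SVP in the gas phase, came out 2.7 kcal/mol too small.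

How far has each path gone at its saddle point? For this question, the bond orders are of Wiberg's kind, in the IAO basis and the charges are IAO charges, at B3LYP-D3(BJ)/def2-SVP. Looking at the bond from C4 to the methylene end on the E-alkene path, C7-C4 stands at 52% of its change in bond order at the E-alkene transition state. Turning to the Z-alkene path, C7-C4 stands at 59% of its change in bond order at the Z-alkene transition state, and C6-C4 and C7-C4 are about equally far along at the Z-alkene transition state.

Between the two saddle points, the E-alkene path is favoured over the Z-alkene path, of the paths computed. In figures, the barrier in electronic energy above the reactant at its lowest located minimum at ωB97M-V/def2-TZVP//B3LYP-D3(BJ)/def2-SVP in the gas phase of the E-alkene path lies 5.7 kcal/mol below that of the Z-alkene path.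

What sets the two transition states apart? The bond to the methylene end comes up for comparison again: the share of its change in bond order that C7-C4 has made at the Z-alkene transition state, 59%, is larger than that at the E-alkene transition state, 52%. For the other breaking bond and the atoms at the ends of both, the two paths are about the same in the share of its change in bond order that C6-C4 has made, the charge on C6, the charge on C7 and the charge on C4, all at the transition state.

Each path ends in its own diene and carbon monoxide, and the two ends can be set side by side as well: the reaction energy in electronic energy between the separate, relaxed molecules of the two sides at ωB97M-V/def2-TZVP//B3LYP-D3(BJ)/def2-SVP in the gas phase on the E-alkene path, 26.1 kcal/mol, is lower than that on the Z-alkene path, 27.4 kcal/mol. A reader who wants to see how far the gap hangs on the method has a second comparison of the same pair of saddle points, in which the barrier in electronic energy above the reactant at its lowest located minimum at B3LYP-D3(BJ)/def2-SVP in the gas phase on the Z-alkene path, 55.0 kcal/mol, is higher than that on the E-alkene path, 49.8 kcal/mol.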